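`CC(=O)[C:2]#[N+:9][O-:3].C[C:7](c1ncco1)=[O:4]`

Which bonds change in this step, and how high is its barrier?

The ring of atoms in which the bonds change has five members at the saddle point, C2, N9, O3, C7 and O4, and the reaction as drawn is `CC(=O)[C:2]#[N+:9][O-:3].C[C:7](c1ncco1)=[O:4]>>CC(=O)[C:2]1=[N:9][O:3][C@@:7](C)(c2ncco2)[O:4]1`. The step drawn here, read from left to right, is a 1,3-dipolar cycloaddition of a nitrile oxide to a carbonyl group.

The nitrile oxide is `CC(=O)[C:2]#[N+:9][O-:3]`. Its three reacting atoms run in a chain from C2 through N9 to O3: C2 is joined to N9 by a triple bond, N9 carries a formal positive charge, and O3, bonded to N9 alone, carries a formal negative charge. Beyond these atoms, C2 bears an acetyl group, whose own carbonyl group stands outside the bonds that change.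

The carbonyl partner is `C[C:7](=[O:4])c1ncco1`, a ketone with no formal charge. Its carbonyl carbon C7 is double-bonded to O4 and bears a methyl group and an oxazole ring, attached through the ring carbon that lies between the ring nitrogen and the ring oxygen.

Two bonds form, and each joins one molecule to the other. C2-O4 forms between the carbon end of the nitrile oxide and the carbonyl oxygen. O3-C7 forms between the oxygen end of the nitrile oxide and the carbonyl carbon. O4-C7 drops to a single bond. C2-N9 is drawn as a triple bond in the nitrile oxide and as a double bond in the product.

The product is `CC(=O)[C:2]1=[N:9][O:3][C@@:7](C)(c2ncco2)[O:4]1`. What is new in it is a five-membered ring of one nitrogen, two oxygens and two carbons, which holds both new bonds, and neither formal charge remains. C2 now bears the acetyl group, O4 and a double bond to N9. C7 now bears O3, O4, the methyl group and the oxazole ring, and it is a stereocentre, drawn with one configuration.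

Both barriers count from the separated molecules, at B3LYP-D3(BJ)/def2-SVP, with geometries and harmonic frequencies of that level, as ideal gases at 298.15 K and 1 atm each; in this class two molecules meet at the saddle point. Added here are the changes in zero-point energy and thermal enthalpy and the entropy term, which is minus the temperature times the change in entropy. This reaction's barrier: 7.8 kcal/mol in electronic energy, 21.9 kcal/mol in free energy; the correction is +14.1 kcal/mol. The entropy term alone comes to +14.0 kcal/mol: at the saddle point two molecules move as one unit, and free motion has turned into vibration. In the 47 reactions counted for this class the median correction is +13.7 kcal/mol, four in five from +12.7 kcal/mol to +14.8 kcal/mol; here it lies inside that range. Adding 13.7 kcal/mol to the electronic barrier of each of these reactions gave the one in free energy to within 1.1 kcal/mol in at least four cases in five: the margin to keep. 7.8 kcal/mol plus 13.7 kcal/mol makes 21.5 kcal/mol; computed: 21.9 kcal/mol; the gap, 0.4 kcal/mol, lies inside the margin.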